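In `O=[C:8]=[CH2:6].N#C[C:1]#[CH:2]>>N#C[C:1]1=[CH:2][CH2:6][C:8]1=O`, the bonds to be made are C6-C2 and C8-C1. No bond breaks outright; C6-C8 drops to a single bond, and C1-C2, a triple bond on the left, stands as a double bond on the right. The partners are `[CH2:6]=[C:8]=O`, in which C8 carries the oxygen and C6 carries two hydrogens, and `[CH:2]#[C:1]C#N`, in which C1 carries the cyano group and C2 carries one hydrogen. The new bonds join C6 to C2 and C8 to C1, so a ring of four atoms closes: C1, C2, C6 and C8, with the oxygen still on C8 and the cyano group still on C1. As drawn, from left to right, this step is a [2+2] cycloaddition of a ketene with an alkyne to a cyclobutenone.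

The saddle point of this step and the minima on both sides were optimised at B3LYP-D3(BJ)/def2-SVP in the gas phase, and every other level discussed here is a single point on those structures. Several questions are open. How high does the saddle point stand at the geometry's own level? What does each of the other levels give for that saddle point and for the energy between the two sides? How large is each shift against the geometry's own level, and in which direction?

The level is B3LYP-D3(BJ)/def2-SVP in the gas phase and the energies are given in electronic energy, unless something else is named; a barrier is counted from the separated molecules. The saddle point stands at a barrier of 30.6 kcal/mol in electronic energy above the separated molecules at B3LYP-D3(BJ)/def2-SVP in the gas phase. The two sides of the step are set apart by a reaction energy of -40.2 kcal/mol in electronic energy between the separate, relaxed molecules of the two sides at B3LYP-D3(BJ)/def2-SVP in the gas phase.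

The other levels are taken here name by name, beginning with the one whose name shares its stem with that of the geometry's own level. Its single point places the saddle point at a barrier of 32.9 kcal/mol in electronic energy above the separated molecules at B3LYP/6-31G(d)//B3LYP-D3(BJ)/def2-SVP in the gas phase. For the two sides it gives a reaction energy of -38.9 kcal/mol in electronic energy between the separate, relaxed molecules of the two sides at B3LYP/6-31G(d)//B3LYP-D3(BJ)/def2-SVP in the gas phase. Going from B3LYP-D3(BJ)/def2-SVP to B3LYP/6-31G(d)//B3LYP-D3(BJ)/def2-SVP, in electronic energy in the gas phase, raises the barrier, counted from the separated molecules, by 2.3 kcal/mol.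

Two further single points share a name and differ in basis set. The first places the saddle point at a barrier of 34.2 kcal/mol in electronic energy above the separated molecules at ωB97X-D/def2-SVP//B3LYP-D3(BJ)/def2-SVP in the gas phase. The two sides come to a reaction energy of -46.2 kcal/mol in electronic energy between the separate, relaxed molecules of the two sides at ωB97X-D/def2-SVP//B3LYP-D3(BJ)/def2-SVP in the gas phase. Going from B3LYP-D3(BJ)/def2-SVP to ωB97X-D/def2-SVP//B3LYP-D3(BJ)/def2-SVP, in electronic energy in the gas phase, raises the barrier, counted from the separated molecules, by 3.5 kcal/mol. With the second basis set, the saddle point stands at a barrier of 35.8 kcal/mol in electronic energy above the separated molecules at ωB97X-D/def2-TZVP//B3LYP-D3(BJ)/def2-SVP in the gas phase. The two sides come to a reaction energy of -40.0 kcal/mol in electronic energy between the separate, relaxed molecules of the two sides at ωB97X-D/def2-TZVP//B3LYP-D3(BJ)/def2-SVP in the gas phase. Going from B3LYP-D3(BJ)/def2-SVP to ωB97X-D/def2-TZVP//B3LYP-D3(BJ)/def2-SVP, in electronic energy in the gas phase, raises the barrier, counted from the separated molecules, by 5.2 kcal/mol.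

One name remains. Its single point places the saddle point at a barrier of 34.8 kcal/mol in electronic energy above the separated molecules at M06-2X/6-311+G(d,p)//B3LYP-D3(BJ)/def2-SVP in the gas phase. For the two sides it gives a reaction energy of -36.8 kcal/mol in electronic energy between the separate, relaxed molecules of the two sides at M06-2X/6-311+G(d,p)//B3LYP-D3(BJ)/def2-SVP in the gas phase. Going from B3LYP-D3(BJ)/def2-SVP to M06-2X/6-311+G(d,p)//B3LYP-D3(BJ)/def2-SVP, in electronic energy in the gas phase, raises the barrier, counted from the separated molecules, by 4.1 kcal/mol.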